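Which bonds have to be made and broken in `O=[N+]([O-])/[CH:1]=[CH:7]/[CH:6]=[CH2:5].c1cc(C[CH:4]=[O:3])ccn1>>O=[N+]([O-])[C@@H:1]1[CH:7]=[CH:6][CH2:5][C@H:4](Cc2ccncc2)[O:3]1`? C5-C4 forms and C1-O3 forms, so a ring of six atoms closes in the product, running through C1, C7, C6, C5, C4 and O3. Nothing has to break outright. C4-O3 drops to a single bond, C5-C6 drops to a single bond, C7-C1 drops to a single bond, and C6-C7 rises to a double bond. C1 carries the nitro group on both sides of the arrow, and C4 carries the methylene link to the pyridine ring.

As drawn, from left to right, this step is a hetero-Diels-Alder reaction of a diene with a heterodienophile.

What is known of the saddle point itself? The reacting atoms there form a ring of six atoms, and the transition state is endo. That saddle point and the minima on both sides were optimised at B3LYP-D3(BJ)/def2-SVP, and every other level named here is a single point on those geometries.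

A careful reader now has three things to ask. How high is the barrier at the level that produced the geometries? What barrier does each single point give? And what separates each of those barriers from the starting one?

Here the level is B3LYP-D3(BJ)/def2-SVP in the gas phase, energies are told in electronic energy and a barrier is measured from the separated molecules, save where something else is named. The starting figure for this step is a barrier of 19.0 kcal/mol above the separated molecules, in electronic energy at B3LYP-D3(BJ)/def2-SVP in the gas phase. The first single point brings a barrier of 21.2 kcal/mol above the separated molecules, in electronic energy at M06-2X/6-31G(d)//B3LYP-D3(BJ)/def2-SVP in the gas phase. The second single point returns a barrier of 21.1 kcal/mol above the separated molecules, in electronic energy at PBE0-D3(BJ)/def2-TZVP//B3LYP-D3(BJ)/def2-SVP in the gas phase. The third has a barrier of 27.0 kcal/mol above the separated molecules, in electronic energy at ωB97X-D/def2-TZVP//B3LYP-D3(BJ)/def2-SVP in the gas phase.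

A barrier describes one end of the question only, and the sceptic also wants the balance between the two sides of the arrow. What does each level say of that? The level of the geometries has a reaction energy that comes to -29.5 kcal/mol between the separate, relaxed molecules of the two sides, in electronic energy at B3LYP-D3(BJ)/def2-SVP in the gas phase. The first single point brings a reaction energy that comes to -36.5 kcal/mol between the separate, relaxed molecules of the two sides, in electronic energy at M06-2X/6-31G(d)//B3LYP-D3(BJ)/def2-SVP in the gas phase. The second gives a reaction energy that comes to -31.7 kcal/mol between the separate, relaxed molecules of the two sides, in electronic energy at PBE0-D3(BJ)/def2-TZVP//B3LYP-D3(BJ)/def2-SVP in the gas phase. The third returns a reaction energy that comes to -28.6 kcal/mol between the separate, relaxed molecules of the two sides, in electronic energy at ωB97X-D/def2-TZVP//B3LYP-D3(BJ)/def2-SVP in the gas phase.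

Back to the barrier, then, and to the last question: what separates each single point from the starting figure, taken in the same order? In electronic energy in the gas phase, the change from B3LYP-D3(BJ)/def2-SVP to M06-2X/6-31G(d)//B3LYP-D3(BJ)/def2-SVP raises the barrier, counted from the separated molecules, by 2.2 kcal/mol. For the second single point, in electronic energy in the gas phase, the change from B3LYP-D3(BJ)/def2-SVP to PBE0-D3(BJ)/def2-TZVP//B3LYP-D3(BJ)/def2-SVP raises the barrier, counted from the separated molecules, by 2.1 kcal/mol. For the third, in electronic energy in the gas phase, the change from B3LYP-D3(BJ)/def2-SVP to ωB97X-D/def2-TZVP//B3LYP-D3(BJ)/def2-SVP raises the barrier, counted from the separated molecules, by 8.0 kcal/mol.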